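`CC(C)C[CH2:9][C:2]([N-:6][O:5][C:3](C)=O)=[O:4]`

Notes on this barrier, so I don't mix up its numbers later. N6 carries the formal negative charge and sits between the carbonyl carbon C2 on one side and O5 on the other. O5 is joined to C3, the carbon of an acetyl group. C2 holds the carbonyl oxygen O4 and the alkyl chain, which is attached through its methylene carbon C9. The whole step as drawn: `CC(C)C[CH2:9][C:2]([N-:6][O:5][C:3](C)=O)=[O:4]>>C[C:3](=O)[O-:5].CC(C)C[CH2:9][N:6]=[C:2]=[O:4]`.

As drawn, from left to right, this step is a Lossen rearrangement of an O-acyl hydroxamate anion to an isocyanate and a carboxylate ion.

Reading the drawing: C9-N6 forms, C9-C2 breaks and N6-O5 breaks, so one bond forms and two break. C2-N6 rises to a double bond. O5 leaves with C3 as the carboxylate ion, and the chain ends up on N6.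

Now what one might reason from the structures alone. The forecaster reasoned that the nitrogen anion would push electron density toward the breaking N6-O5 bond. The forecaster expected a very good leaving group in the departing carboxylate. The forecaster judged that a simple primary alkyl group would migrate without special stabilisation, and that the barrier should not be exceptionally low. For the overall energy, the forecaster reasoned that a weak nitrogen-oxygen single bond would be traded for a strong carbon-nitrogen double bond. It also reasoned that charge would move from a nitrogen anion that it mistakenly took to be poorly delocalized (N6 in fact shares its charge with the carbonyl oxygen O4) onto a carboxylate stabilised by the surrounding medium. A strongly downhill step should come of that.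

First the convention: the level is ωB97M-V/def2-TZVP//B3LYP-D3(BJ)/ma-def2-SVP (with p functions on hydrogen) in a conductor-like polarizable continuum model of water and the energies are given in electronic energy, unless something else is named; a barrier is counted from the reactant at its lowest located minimum; the geometries were optimised in that medium too. The saddle point of this step stands at a barrier of 30.3 kcal/mol in electronic energy above the reactant at its lowest located minimum at ωB97M-V/def2-TZVP//B3LYP-D3(BJ)/ma-def2-SVP (with p functions on hydrogen) in a conductor-like polarizable continuum model of water. The blind forecast of 22.0 kcal/mol for the barrier in electronic energy above the reactant at its lowest located minimum at ωB97M-V/def2-TZVP//B3LYP-D3(BJ)/ma-def2-SVP (with p functions on hydrogen) in a conductor-like polarizable continuum model of water came out 8.3 kcal/mol too low.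

That is the bare electronic number, and it is the starting point for everything else. From here I go through the kinds of energy one at a time. Including zero-point energy, the calculation has a barrier of 27.3 kcal/mol in electronic energy with zero-point energy above the reactant at its lowest located minimum at ωB97M-V/def2-TZVP//B3LYP-D3(BJ)/ma-def2-SVP (with p functions on hydrogen) in a conductor-like polarizable continuum model of water. Enthalpy comes next, with a barrier of 28.1 kcal/mol in enthalpy above the reactant at its lowest located minimum at ωB97M-V/def2-TZVP//B3LYP-D3(BJ)/ma-def2-SVP (with p functions on hydrogen) in a conductor-like polarizable continuum model of water. With plain harmonic modes the step shows a barrier of 25.1 kcal/mol in free energy (harmonic, 1 atm) above the reactant at its lowest located minimum at ωB97M-V/def2-TZVP//B3LYP-D3(BJ)/ma-def2-SVP (with p functions on hydrogen) in a conductor-like polarizable continuum model of water. Switching the standard state leaves me with a barrier of 25.1 kcal/mol in free energy (harmonic, 1 M) above the reactant at its lowest located minimum at ωB97M-V/def2-TZVP//B3LYP-D3(BJ)/ma-def2-SVP (with p functions on hydrogen) in a conductor-like polarizable continuum model of water.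

The treatment of low modes after Grimme puts each vibration's entropy between that of a harmonic oscillator and that of a free rotor, the softer the vibration the closer to the rotor, while zero-point energy and enthalpy stay harmonic. Treated that way, the saddle point has a barrier of 26.0 kcal/mol in free energy (low modes after Grimme, 1 atm) above the reactant at its lowest located minimum at ωB97M-V/def2-TZVP//B3LYP-D3(BJ)/ma-def2-SVP (with p functions on hydrogen) in a conductor-like polarizable continuum model of water. The same treatment at the other standard state gives a barrier of 26.0 kcal/mol in free energy (low modes after Grimme, 1 M) above the reactant at its lowest located minimum at ωB97M-V/def2-TZVP//B3LYP-D3(BJ)/ma-def2-SVP (with p functions on hydrogen) in a conductor-like polarizable continuum model of water.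

Now the level of theory, with the same geometries and back in electronic energy. On the geometries optimised at B3LYP-D3(BJ)/ma-def2-SVP (with p functions on hydrogen), the saddle point's and those of the minima on both sides, the barrier in electronic energy above the reactant at its lowest located minimum in a conductor-like polarizable continuum model of water comes to 27.0 kcal/mol at B3LYP-D3(BJ)/ma-def2-SVP (with p functions on hydrogen), 31.2 kcal/mol at M06-2X/def2-TZVP, 29.5 kcal/mol at ωB97X-D/def2-TZVP and 30.3 kcal/mol at ωB97M-V/def2-TZVP.

Last, where the step leads. The path closes with a -30.4 kcal/mol reaction energy in electronic energy between the minima at the two ends of the path at ωB97M-V/def2-TZVP//B3LYP-D3(BJ)/ma-def2-SVP (with p functions on hydrogen) in a conductor-like polarizable continuum model of water. The geometry's own level gives a -34.5 kcal/mol reaction energy in electronic energy between the minima at the two ends of the path at B3LYP-D3(BJ)/ma-def2-SVP (with p functions on hydrogen) in a conductor-like polarizable continuum model of water. The calculation also reports a -25.8 kcal/mol reaction energy in electronic energy between the separate, relaxed molecules of the two sides at ωB97M-V/def2-TZVP//B3LYP-D3(BJ)/ma-def2-SVP (with p functions on hydrogen) in a conductor-like polarizable continuum model of water. The blind forecast of -25.0 kcal/mol for the reaction energy in electronic energy between the separate, relaxed molecules of the two sides at ωB97M-V/def2-TZVP//B3LYP-D3(BJ)/ma-def2-SVP (with p functions on hydrogen) in a conductor-like polarizable continuum model of water came out 0.8 kcal/mol too high, which counts as a hit.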